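Which bonds have to be made and broken in `C[C:3]#[N+:1][CH2-:5].C[C:8](C1CC1)=[CH2:7]>>C[C:3]1=[N:1][CH2:5][CH2:7][C@:8]1(C)C1CC1`, and what stands on each side of this step?

The step drawn here, read from left to right, is a 1,3-dipolar cycloaddition of a nitrile ylide to an alkene.

Two bonds form, C3-C8 and C5-C7. C8-C7 drops to a single bond. The carbon-nitrogen triple bond of the ylide appears on the product side as a carbon-nitrogen double bond. No link between two atoms is lost outright.

On the reactant side stand two molecules. The nitrile ylide `[CH2-:5][N+:1]#[C:3]C` is an open chain in which C3 carries a methyl group, N1 a formal positive charge and the methylene end C5 a formal negative charge. The alkene `[CH2:7]=[C:8](C)C1CC1` has C7 as its methylene end, and its other end, C8, bears a methyl group and a cyclopropyl group.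

On the product side stands one molecule, `C[C:3]1=[N:1][CH2:5][CH2:7][C@:8]1(C)C1CC1`, a five-membered ring of one nitrogen atom and four carbon atoms. The ring runs through C3, N1, C5, C7 and C8, and the double bond lies between C3 and N1. The formal charges on N1 and C5 are gone. C5 and C7 are now neighbouring methylene groups, and C8 is drawn as a stereocentre with one defined configuration.

Geometries, harmonic frequencies and energies are all computed at B3LYP-D3(BJ)/def2-SVP in the gas phase; in this class two molecules become one; each reaction energy is the difference between the separate, relaxed molecules of the two sides: what the product side has, less what the reactant side has.

A correction of +6.0 kcal/mol leads from this step's reaction energy of -69.1 kcal/mol in electronic energy to -63.1 kcal/mol with zero-point energy.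

Every vibration keeps some energy even at absolute zero, its zero-point energy; two molecules end as one, so free motion has turned into further vibrations, and the product side holds more zero-point energy.

For the 22,029 computed steps of whatever class in which two molecules become one, the largest with 28 non-hydrogen atoms, the corrections have their median at +4.5 kcal/mol; +3.4 kcal/mol to +5.6 kcal/mol holds four in five; where no class is known, add 4.5 kcal/mol to the electronic reaction energy and keep a margin of 1.1 kcal/mol. That count is mostly of cycloadditions, though, and a whole class of any kind can lie outside its margin.

The 262 steps counted for this class have their median correction at +6.1 kcal/mol, and four in five of the corrections lie between +5.6 kcal/mol and +6.6 kcal/mol; this step's own correction lies inside that range.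

The finer rule puts the reaction energy with zero-point energy of a further step of the class at its electronic reaction energy plus 6.1 kcal/mol, margin 0.5 kcal/mol, as far as that range reaches from the median; the two margins come from how far the corrections scatter; the error of the level itself is in neither.

For this step the count of molecules alone leads to -64.6 kcal/mol, the calculation to -63.1 kcal/mol: a gap of 1.5 kcal/mol, outside the count's margin of 1.1 kcal/mol.

Worked with the class's median, -69.1 kcal/mol plus 6.1 kcal/mol comes to -63.0 kcal/mol, 0.1 kcal/mol from the computed -63.1 kcal/mol, inside the class's margin of 0.5 kcal/mol; here the class's rule comes nearer. On the same geometries the more reliable ωB97M-V/def2-TZVP gives this step an electronic reaction energy of -76.4 kcal/mol.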